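Question: for the cleavage of `C#[C:5]/[C:3](N)=[CH:8]\[C:6](C)=O` into `C#[C:5][C:6](C)=O` and `N[C:3]#[CH:8]`, what do the saddle point and the barrier look like, and how did a blind forecast compare with the calculation?

The forecaster could see the drawn structures and the list of changing bonds, and it saw no number of the calculation. In the reactant C3 bears the amino group and the ethynyl carbon C5, and C8 bears the acetyl carbon C6. Between reactant and products C6-C5 forms, while C6-C8 breaks and C3-C5 breaks. The reacting atoms C3, C5, C6 and C8 make a ring of four atoms at the transition state.

The forecaster reasoned that a four-centre elimination suffers from poor orbital overlap and should therefore have a very high barrier. It reasoned further that the conjugation between the amino group and the carbonyl group stabilises the reactant, and that this stabilisation would be given up. Some relief was expected from the pi system of the ethynyl carbon, which could bridge its old and its new partner. The forecaster thought that the acyl carbon would accept the incoming carbon through its carbonyl group. The amino group was expected to support C3 as the ethynyl group leaves. For the geometry, the forecaster pictured the shift of the ethynyl group as far along at the transition state, so that C3-C5 should be strongly stretched and C6-C5 should be partly made. The forecaster judged the reaction to cost energy, and it concluded that the transition state would be late.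

The RGD1 data set gives the saddle point and the energies: electronic energies at B3LYP-D3/TZVP in the gas phase, each side as the set optimised it, each molecule on its own. Ours, on the set's geometries, are the bond orders (Wiberg, IAO basis) and the IAO charges, at B3LYP-D3(BJ)/def2-SVP. The set assigned the saddle point to this reaction with a trained classifier, and it reports no path followed from it at a DFT level.

The geometry comes before the energies. The new bond appears in the optimised saddle point as C6-C5 measuring 1.75 Å at the transition state. On that distance, the forecast of 1.85 Å for C6-C5 is 0.10 Å longer than the calculated value and counts as a hit. The bond from the ethynyl carbon to its old partner is found as C3-C5 measuring 2.18 Å. The forecast of 2.10 Å for C3-C5 is 0.08 Å shorter than the calculated value and counts as a hit. The third bond of the ring shows up as C6-C8 measuring 1.58 Å.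

How far has each bond come in bond order? For the two bonds of the ethynyl carbon: C6-C5 has made 61% of its change in bond order, and C3-C5 has made 78% of its change in bond order. For the bond to the acetyl carbon, C6-C8 has made 17% of its change in bond order. The mean completes the picture: on average the three forming and breaking bonds stand at 52% of their change in bond order. As to the position of the saddle point, the blind forecast that the transition state would be late does not hold: the saddle point is central.

Now the energies. The calculation yields a reaction energy that comes to 49.9 kcal/mol. For the back reaction there is a 43.6 kcal/mol reverse barrier above the separate products. In the forward direction the data set has a barrier of 93.5 kcal/mol above the reactant. Against this number, the blind forecast of 95.0 kcal/mol for the barrier lies 1.5 kcal/mol over the calculated value and counts as a hit.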